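Trust nothing that is neither drawn nor computed. Start at the reactant end of the path, with the structures as they stand: `C[O:2][C:3][CH2:1]c1cccnc1>>C[O:2]/[CH:3]=[CH:1]/c1cccnc1`. On the left, C3 has two neighbours, the oxygen O2 and the carbon C1, and it carries no hydrogen. O2 bears a methyl group. C1 is bonded to C3, to a carbon of a six-membered pyridine ring, to H1 and to one further hydrogen. The ring holds five carbons and one nitrogen. On the right, the former H1 is bonded to C3, and C1 and C3 share a double bond. O2 is still attached to C3, and the methyl group and the ring are drawn unchanged. Read bond by bond, the drawing asks for three things: H1-C1 breaks, H1-C3 forms, and C1-C3 rises to a double bond.

The step drawn here, read from left to right, is a 1,2-shift of hydrogen in a singlet carbene.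

The drawing fixes the connections at both ends of the path. Energies and distances between those ends have to come from the calculation. What follows is electronic energy at B3LYP-D3(BJ)/def2-SVP in the gas phase wherever nothing else is named, with each barrier counted from the minimum at the reactant end of the path. By bond order is meant the Wiberg bond order in the IAO basis, by charge the IAO charge.

H1 is the atom to watch, and its two partners are C1 and C3. How long are H1-C3 and H1-C1, and what bond order does each have, at a point on the way up? 29% into the stretch of the path in which the bonds change, the electronic energy at B3LYP-D3(BJ)/def2-SVP in the gas phase stands at 9.8 kcal/mol above the minimum at the reactant end of the path; H1-C3 is 1.62 Å long (bond order 0.14), H1-C1 is 1.15 Å long (0.76).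

The path has a single stage. Where, then, does the transition state lie? The transition state lies at 58% of the stretch of the path in which the bonds change. And measured by the changing bonds themselves, what sort of transition state is this? Judged by how far the bond changes have come at the transition state, 49% on average (under 40% early, over 60% late), the transition state is central; the per cent of the stretch says where it lies on the way, which is another measure.

How high is the barrier for H1, and what does the second level of theory give? The calculation finds a barrier in electronic energy above the minimum at the reactant end of the path at B3LYP-D3(BJ)/def2-SVP in the gas phase that comes to 18.6 kcal/mol, and beside it stands a barrier in electronic energy above the minimum at the reactant end of the path at ωB97M-V/def2-TZVP//B3LYP-D3(BJ)/def2-SVP in the gas phase that comes to 20.5 kcal/mol.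

A barrier passed is still a claim to check at the atoms. What is left of H1-C1, and how firmly is H1 tied to C3, at a point beyond the barrier? 92% into the stretch of the path in which the bonds change, the electronic energy at B3LYP-D3(BJ)/def2-SVP in the gas phase stands at 4.7 kcal/mol below the minimum at the reactant end of the path; H1-C3 is 1.15 Å long (bond order 0.86), H1-C1 is 1.70 Å long (0.07). The point at 92% of that stretch is not the path's end: its energy stands 50.4 kcal/mol above the minimum at the product end of the path. The step as drawn has a -55.1 kcal/mol reaction energy in electronic energy between the minima at the two ends of the path at B3LYP-D3(BJ)/def2-SVP in the gas phase.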